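On the left of `FC(F)(F)[C:3]([O:9][C@@H:4](c1cccnc1)[CH:5]=[CH2:6])=[NH:1]>>FC(F)(F)[C:3](=[O:9])[NH:1][CH2:6]/[CH:5]=[CH:4]/c1cccnc1`, the trifluoromethyl group sits on C3, next to N1 and O9, and a pyridine ring sits on C4, next to the vinyl unit C5-C6. O9 links C3 to C4, and N1 carries one hydrogen and a double bond to C3. On the right, C3 is a carbonyl carbon bound to N1, C6 is a methylene end on N1, and the alkene C4-C5 is drawn trans and carries the pyridine ring. Reading across, N1-C6 forms and O9-C4 breaks; C3-O9 rises to a double bond, N1-C3 drops to a single bond, C5-C6 drops to a single bond and C4-C5 rises to a double bond.

The step drawn here, read from left to right, is a [3,3]-sigmatropic rearrangement of an allylic imidate to an amide (the Overman type).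

The forecaster reasoned that the new carbon-oxygen double bond would be much stronger than what is lost, so the step should be exothermic. It also expected the trifluoromethyl group to favour the amide form, and it expected the new alkene to gain from conjugation with the pyridine ring. For the barrier, the forecaster expected the pyridine ring to stabilise partial positive charge building at C4 during the stretching of O9-C4. The forecaster thought the trifluoromethyl group would make N1 a weaker nucleophile and would make N1-C6 dearer to form. It reasoned that the same group would also weaken O9-C4.

For all that follows, the level is ωB97M-V/def2-TZVP//B3LYP-D3(BJ)/def2-SVP in the gas phase, the energies are given in electronic energy and a barrier is counted from the reactant at its lowest located minimum, unless something else is named. The transition state computed for this step is a chair. How high is the saddle point? The calculation arrives at a barrier of 33.1 kcal/mol at ωB97M-V/def2-TZVP//B3LYP-D3(BJ)/def2-SVP in the gas phase, in electronic energy, above the reactant at its lowest located minimum. The blind forecast of 26.0 kcal/mol for the barrier in electronic energy above the reactant at its lowest located minimum at ωB97M-V/def2-TZVP//B3LYP-D3(BJ)/def2-SVP in the gas phase turned out 7.1 kcal/mol too low.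

Now the kinds of energy, one at a time. Zero-point energy brings a barrier of 31.9 kcal/mol at ωB97M-V/def2-TZVP//B3LYP-D3(BJ)/def2-SVP in the gas phase, in electronic energy with zero-point energy, above the reactant at its lowest located minimum. Enthalpy then gives a barrier of 31.6 kcal/mol at ωB97M-V/def2-TZVP//B3LYP-D3(BJ)/def2-SVP in the gas phase, in enthalpy, above the reactant at its lowest located minimum. Free energy, still harmonic, stands at a barrier of 33.0 kcal/mol at ωB97M-V/def2-TZVP//B3LYP-D3(BJ)/def2-SVP in the gas phase, in free energy (harmonic, 1 atm), above the reactant at its lowest located minimum.

The treatment of low modes after Grimme places each vibration's entropy between that of a harmonic oscillator and that of a free rotor, closer to the rotor the softer the vibration, and it leaves zero-point energy and enthalpy harmonic. That treatment gives a barrier of 32.5 kcal/mol at ωB97M-V/def2-TZVP//B3LYP-D3(BJ)/def2-SVP in the gas phase, in free energy (low modes after Grimme, 1 atm), above the reactant at its lowest located minimum. Then the standard state: the harmonic treatment gives a barrier of 33.0 kcal/mol at ωB97M-V/def2-TZVP//B3LYP-D3(BJ)/def2-SVP in the gas phase, in free energy (harmonic, 1 M), above the reactant at its lowest located minimum. Under the low-mode treatment, the same standard state gives a barrier of 32.5 kcal/mol at ωB97M-V/def2-TZVP//B3LYP-D3(BJ)/def2-SVP in the gas phase, in free energy (low modes after Grimme, 1 M), above the reactant at its lowest located minimum.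

Where does the count begin? Every barrier so far counts from the reactant at its lowest located minimum. Back in electronic energy, the path's own starting point gives a barrier of 25.3 kcal/mol at ωB97M-V/def2-TZVP//B3LYP-D3(BJ)/def2-SVP in the gas phase, in electronic energy, above the minimum at the reactant end of the path.

Now where the step leads. The step ends with a reaction energy of -26.5 kcal/mol at ωB97M-V/def2-TZVP//B3LYP-D3(BJ)/def2-SVP in the gas phase, in electronic energy, between the minima at the two ends of the path. The calculation also has a reaction energy of -30.5 kcal/mol at B3LYP-D3(BJ)/def2-SVP in the gas phase, in electronic energy, between the minima at the two ends of the path. Last comes a reaction energy of -18.6 kcal/mol at ωB97M-V/def2-TZVP//B3LYP-D3(BJ)/def2-SVP in the gas phase, in electronic energy, between the reactant and the product, each at its lowest located minimum. The blind forecast of -20.0 kcal/mol for the reaction energy in electronic energy between the reactant and the product, each at its lowest located minimum at ωB97M-V/def2-TZVP//B3LYP-D3(BJ)/def2-SVP in the gas phase turned out 1.4 kcal/mol too low, which counts as a hit.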